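`C[N+:1](C)([CH2:2][CH3:3])[CH-:8]c1ccc(F)cc1`

Nitrogen N1 of the ylide `[CH3:3][CH2:2][N+:1](C)(C)[CH-:8]c1ccc(F)cc1` carries a formal positive charge and four carbon substituents: two methyl groups, the ethyl group of C2 and C3, and the carbon C8. C8 carries the formal negative charge, one hydrogen and a para-fluorophenyl ring. C2, the methylene carbon of the ethyl group, stands directly on N1, and the methyl carbon C3 bears three hydrogens, among them H3. The reaction as drawn is `C[N+:1](C)([CH2:2][CH3:3])[CH-:8]c1ccc(F)cc1>>[CH2:3]=[CH2:2].C[N:1](C)[CH2:8]c1ccc(F)cc1`. As drawn, from left to right, this step is an alpha',beta elimination of a free ammonium ylide over five centres, the ylide carbon taking the beta hydrogen, giving an alkene and a tertiary amine. H3 passes from C3 to the negatively charged C8: the H3-C3 bond breaks and the H3-C8 bond forms. The C2-N1 bond breaks as well. C3-C2 rises to a double bond, and these two carbons leave as the alkene `[CH2:3]=[CH2:2]`. The other product is the tertiary amine `C[N:1](C)[CH2:8]c1ccc(F)cc1`, in which N1 has three carbon substituents and no formal charge. C8 in that amine is an uncharged methylene carbon, and H3 is one of its two hydrogens. All barriers rest on electronic energies from B3LYP-D3(BJ)/def2-SVP; the geometries are those optimised in the gas phase, and a solvent model enters by single-point energies on them; each barrier stands above the reactant at its lowest located minimum. In the gas phase this step's barrier is 7.5 kcal/mol; in a conductor-like polarizable continuum model of toluene it is 11.5 kcal/mol: the change of medium shifts the barrier by +4.0 kcal/mol. In the class as counted, 35 steps, a median shift of +3.4 kcal/mol is found, and a span of +2.4 kcal/mol to +4.3 kcal/mol for eight of ten; this step belongs to those counted and lies within that span. Should a further step of the class come up, its barrier in the gas phase plus 3.4 kcal/mol stands for the one in the conductor-like model of toluene; the margin on that is 1.0 kcal/mol, the farthest that the span runs from its median; that margin is on the change of medium alone. This step's barrier by the rule is 7.5 kcal/mol plus 3.4 kcal/mol, which is 10.9 kcal/mol, and the calculation in the conductor-like model of toluene has 11.5 kcal/mol; the two lie 0.6 kcal/mol apart, inside the margin; with nothing added the gap would be 4.0 kcal/mol. B3LYP-D3(BJ)/def2-SVP puts this step's gas-phase barrier too low: on the same geometries ωB97M-V/def2-TZVP gives 17.4 kcal/mol.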